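Student: What does this step do to its atoms, and how high is its barrier?

Tutor: Take the step as drawn: `[H]/N=[C:2](/C)[N:7](C)N/[CH:5]=[CH:3]/N>>[H]/N=[C:2](/C)[CH:3](N)[CH:5]1N[N:7]1C`. What changes in this step is this: a carbon-carbon bond forms, a carbon-nitrogen bond forms, a carbon-nitrogen bond breaks and a carbon-carbon double bond becomes a single bond; the class of this step holds steps that start from one molecule, taken from two public data sets and computed anew, that share one pattern of such changes with it. Of a structure only the changing bonds, and which of them have an atom in common, decide on membership; 10 non-hydrogen atoms is the largest member's size.

Two bonds have to be made, C2-C3 and N7-C5, and one has to be broken, N7-C2, while C5-C3 drops to a single bond. The reactant is an open chain with no ring in it. C2 carries a methyl group, a double bond to an imine nitrogen with one hydrogen, and N7. N7 carries a methyl group of its own and, besides C2, another nitrogen, unlabelled, with one hydrogen. That unlabelled nitrogen is bonded to C5, one end of the carbon-carbon double bond. C3, the other end, carries an amino group, and C5 and C3 each bear one hydrogen. What is new in the product is a three-membered ring of C5, N7 and the unlabelled nitrogen. C5 now bears a hydrogen, C3 and the two ring bonds; N7 bears its methyl group and the two ring bonds. C3 now bears the amino group, a hydrogen, C5 and C2, and C2 bears its methyl group, the imine nitrogen and C3.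

B3LYP-D3(BJ)/def2-SVP, gas phase, for energies, geometries and harmonic frequencies alike; in this class one molecule passes through the saddle point, and both barriers count from the minimum at the reactant end of the path. No vibration is ever at rest; what all of them keep at absolute zero is the zero-point energy, and its change enters the barrier. A correction of -2.2 kcal/mol leads from this step's barrier of 84.2 kcal/mol in electronic energy to 82.0 kcal/mol with zero-point energy. Over 180 counted steps of the class: a median correction of -2.0 kcal/mol, -3.8 kcal/mol to -1.2 kcal/mol for four in five; this step's correction lies inside that range. With only the electronic barrier of a further step in hand: take off 2.0 kcal/mol, keep 1.8 kcal/mol as margin; at least four of five counted steps lay inside. Here: 82.2 kcal/mol with the median correction, 82.0 kcal/mol by the calculation: 0.2 kcal/mol apart, inside the margin.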